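In the diene `CC/[CH:4]=[CH:2]/[CH:9]=[CH2:1]` an ethyl group sits on C4, and C1 is an unsubstituted methylene end. In the aldehyde `FC(F)[CH:3]=[O:6]` a difluoromethyl group sits on the carbonyl carbon C3, next to O6. The step as drawn is `CC/[CH:4]=[CH:2]/[CH:9]=[CH2:1].FC(F)[CH:3]=[O:6]>>CC[C@@H:4]1[CH:2]=[CH:9][CH2:1][C@H:3](C(F)F)[O:6]1`.

As drawn, from left to right, this step is a hetero-Diels-Alder reaction of a diene with a heterodienophile.

C1-C3 and C4-O6 form as new bonds. C3-O6 drops to a single bond. C1-C9 drops to a single bond, C2-C4 drops to a single bond, and C9-C2 rises to a double bond. The product holds a six-membered ring with one oxygen atom.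

From the structures one would expect the aldehyde carbonyl to be the costly partner of the pair. The forecaster reasoned that a carbonyl group was a poorer two-atom partner than an alkene and that its oxygen end formed bonds reluctantly. The strongly withdrawing difluoromethyl group was expected to pull that cost down, and the ethyl group should help a little. Trading two pi bonds for two sigma bonds should release energy, and the strong new carbon-oxygen single bond should add to that release. Giving up a carbonyl pi bond was expected to cost more than giving up an alkene pi bond, and the lost conjugation should take back part of the gain.

Energies are given in electronic energy at ωB97M-V/def2-TZVP//B3LYP-D3(BJ)/def2-SVP in the gas phase and a barrier is counted from the separated molecules, unless something else is named. For the saddle point of this step, the calculation arrives at a 15.9 kcal/mol barrier above the separated molecules, in electronic energy at ωB97M-V/def2-TZVP//B3LYP-D3(BJ)/def2-SVP in the gas phase. The blind forecast of 24.0 kcal/mol for the barrier in electronic energy above the separated molecules at ωB97M-V/def2-TZVP//B3LYP-D3(BJ)/def2-SVP in the gas phase lies 8.1 kcal/mol over the calculated value.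

That value is one of several correct ways of quoting the same saddle point. The zero-point term comes first and leads to a 17.9 kcal/mol barrier above the separated molecules, in electronic energy with zero-point energy at ωB97M-V/def2-TZVP//B3LYP-D3(BJ)/def2-SVP in the gas phase. The next quantity is the heat taken up at constant pressure in passing from the starting molecules to the saddle point, with thermal energy and the pressure-volume term counted in. For this step that quantity comes to a 17.0 kcal/mol barrier above the separated molecules, in enthalpy at ωB97M-V/def2-TZVP//B3LYP-D3(BJ)/def2-SVP in the gas phase. The passage to free energy brings a 30.8 kcal/mol barrier above the separated molecules, in free energy (harmonic, 1 atm) at ωB97M-V/def2-TZVP//B3LYP-D3(BJ)/def2-SVP in the gas phase. A different treatment of the low modes yields a 31.7 kcal/mol barrier above the separated molecules, in free energy (low modes after Grimme, 1 atm) at ωB97M-V/def2-TZVP//B3LYP-D3(BJ)/def2-SVP in the gas phase. The change of standard state then brings a 28.9 kcal/mol barrier above the separated molecules, in free energy (harmonic, 1 M) at ωB97M-V/def2-TZVP//B3LYP-D3(BJ)/def2-SVP in the gas phase. With the same change, the low-mode treatment brings a 29.8 kcal/mol barrier above the separated molecules, in free energy (low modes after Grimme, 1 M) at ωB97M-V/def2-TZVP//B3LYP-D3(BJ)/def2-SVP in the gas phase.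

The path ends at the product `CC[C@@H]1C=CC[C@H](C(F)F)O1`. The step has a reaction energy that comes to -30.7 kcal/mol between the minima at the two ends of the path, in electronic energy at ωB97M-V/def2-TZVP//B3LYP-D3(BJ)/def2-SVP in the gas phase. It also has a reaction energy that comes to -29.0 kcal/mol between the minima at the two ends of the path, in electronic energy at B3LYP-D3(BJ)/def2-SVP in the gas phase. The calculation adds a reaction energy that comes to -35.7 kcal/mol between the separate, relaxed molecules of the two sides, in electronic energy at ωB97M-V/def2-TZVP//B3LYP-D3(BJ)/def2-SVP in the gas phase. The blind forecast of -18.0 kcal/mol for the reaction energy in electronic energy between the separate, relaxed molecules of the two sides at ωB97M-V/def2-TZVP//B3LYP-D3(BJ)/def2-SVP in the gas phase lies 17.7 kcal/mol over the calculated value.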